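The reactant `C[C:5]1=[C:2](c2cccc(F)c2)[N:9](C)[C:6](=[O:1])[C:8]1=O` is a five-membered ring with two neighbouring carbonyl groups. N9 bears a methyl group, C2 bears a fluorophenyl group and C5 bears a second methyl group. C6 carries O1 and is bonded to both N9 and C8. The step as drawn is `C[C:5]1=[C:2](c2cccc(F)c2)[N:9](C)[C:6](=[O:1])[C:8]1=O>>C[C:5](/[C:2](c1cccc(F)c1)=[N:9]/C)=[C:8]=O.[C-:6]#[O+:1]`. The step drawn here, read from left to right, is a loss of carbon monoxide from a pyrrole-2,3-dione to an imidoylketene.

N9-C6 breaks and C6-C8 breaks, so C6 leaves with O1 as carbon monoxide. In the open chain N9-C2 rises to a double bond, C8-C5 rises to a double bond and C5-C2 drops to a single bond; in the carbon monoxide C6-O1 rises to a triple bond.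

One would expect a bond between two carbonyl carbons to be weak, and C6-C8 should go with little penalty. The forecaster reasoned that the nitrogen lone pair would strengthen N9-C6 by donation into the C6 carbonyl. The forecaster concluded that C6-C8 should change before N9-C6. Bonds changing in sequence should give a path in two stages. The forecaster argued that the conjugation of the ring would be lost before new conjugation was established. The forecaster thought that this cost would show in the barrier. An uphill energy change should place the transition state late.

Barriers are counted from the minimum at the reactant end of the path; unless something else is named they are given in electronic energy, in the gas phase, at B3LYP-D3(BJ)/def2-SVP. By bond order is meant the Wiberg bond order in the IAO basis. Around C6, 26% into the stretch of the path in which the bonds change, the electronic energy at B3LYP-D3(BJ)/def2-SVP in the gas phase stands at 33.0 kcal/mol above the minimum at the reactant end of the path; N9-C6 is 1.65 Å long (bond order 0.80), C6-C8 is 1.92 Å long (0.63).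

Where does the transition state lie? The transition state lies at 58% of the stretch of the path in which the bonds change. The blind forecast that the transition state would be late holds: the two breaking bonds have made 74% of their change in bond order at the transition state, on average: by that measure (under 40% early, over 60% late) it is late; where it lies on the way, in per cent of the stretch, is another measure.

Do the two bonds at C6 change together or one after the other? N9-C6 is half changed at 37% of the stretch of the path in which the bonds change; C6-C8 is half changed at 42% of that stretch. The blind forecast that C6-C8 would change before N9-C6 along the path stays open: the calculation does not settle it. As for the shape of the path, the forecast that the path would run in two stages does not hold: along the path the bonds change in one stage.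

How high is the climb to the transition state? The calculation gives a barrier of 47.6 kcal/mol in electronic energy above the minimum at the reactant end of the path at ωB97M-V/def2-TZVP//B3LYP-D3(BJ)/def2-SVP in the gas phase. Beside it stands a barrier of 50.3 kcal/mol in electronic energy above the minimum at the reactant end of the path at B3LYP-D3(BJ)/def2-SVP in the gas phase. The blind forecast of 34.0 kcal/mol for the barrier in electronic energy above the minimum at the reactant end of the path at B3LYP-D3(BJ)/def2-SVP in the gas phase lies 16.3 kcal/mol under the calculated value.

Returning to N9-C6 and C6-C8, 75% into the stretch of the path in which the bonds change, the electronic energy at B3LYP-D3(BJ)/def2-SVP in the gas phase stands at 49.0 kcal/mol above the minimum at the reactant end of the path; N9-C6 is 2.28 Å long (bond order 0.19), C6-C8 is 2.52 Å long (0.10). The point at 75% of that stretch is not the path's end: its energy stands 7.7 kcal/mol above the minimum at the product end of the path. The step has a 41.3 kcal/mol reaction energy in electronic energy between the minima at the two ends of the path at B3LYP-D3(BJ)/def2-SVP in the gas phase. With the geometries unchanged, a better level, ωB97M-V/def2-TZVP, gives this step a reaction energy of +32.1 kcal/mol.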